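In `CO/[CH:4]=[CH:2]\C.C[C:6](=[O:5])[O:8][OH:9]>>CO[C@@H:4]1[C@H:2](C)[O:9]1.C[C:6]([OH:5])=[O:8]`, three bonds have to be made, C2-O9, C4-O9 and H9-O5, and two have to be broken, O9-H9 and O9-O8. The step drawn here, read from left to right, is an epoxidation of an alkene by a peracid (the Prilezhaev reaction). O9 parts from O8 and ends up bonded to both C2 and C4, and a three-membered ring closes that bears the methoxy group on C4 and the methyl group on C2. H9 passes from O9 to O5. In the drawn structures, C2-C4 drops to a single bond, O8-C6 rises to a double bond and C6-O5 drops to a single bond.

The saddle point of this step and the minima on both sides were optimised at B3LYP-D3(BJ)/def2-SVP in the gas phase; each of the four other levels is a single point on those structures. What does each of these levels do to the barrier? How high is the barrier at each? What energy separates the two products from the two reactants? Throughout, unless something else is named, an energy here is an electronic energy at B3LYP-D3(BJ)/def2-SVP in the gas phase, and a barrier is counted from the separated molecules.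

The shifts come before the barriers. On the same structures, going from B3LYP-D3(BJ)/def2-SVP to B3LYP/6-31G(d)//B3LYP-D3(BJ)/def2-SVP, in electronic energy in the gas phase, raises the barrier, counted from the separated molecules, by 3.0 kcal/mol. With the basis set of that single point kept, going from B3LYP-D3(BJ)/def2-SVP to M06-2X/6-31G(d)//B3LYP-D3(BJ)/def2-SVP, in electronic energy in the gas phase, raises the barrier, counted from the separated molecules, by 13.3 kcal/mol. The third single point changes both functional and basis set, and going from B3LYP-D3(BJ)/def2-SVP to ωB97X-D/6-311+G(d,p)//B3LYP-D3(BJ)/def2-SVP, in electronic energy in the gas phase, raises the barrier, counted from the separated molecules, by 9.1 kcal/mol. The fourth keeps that functional with another basis set, and going from B3LYP-D3(BJ)/def2-SVP to ωB97X-D/def2-TZVP//B3LYP-D3(BJ)/def2-SVP, in electronic energy in the gas phase, raises the barrier, counted from the separated molecules, by 12.2 kcal/mol.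

What, then, is the barrier itself at each of these levels? In the calculation, keeping the structures of the saddle point and of the minima on both sides as B3LYP-D3(BJ)/def2-SVP gave them, the barrier in electronic energy above the separated molecules in the gas phase is 5.7 kcal/mol at B3LYP-D3(BJ)/def2-SVP, 8.7 kcal/mol at B3LYP/6-31G(d), 19.0 kcal/mol at M06-2X/6-31G(d), 14.8 kcal/mol at ωB97X-D/6-311+G(d,p) and 17.9 kcal/mol at ωB97X-D/def2-TZVP.

Now the energy of the whole step, in the same order of levels. Starting from the optimised structures themselves, the calculation arrives at a -52.1 kcal/mol reaction energy in electronic energy between the separate, relaxed molecules of the two sides at B3LYP-D3(BJ)/def2-SVP in the gas phase. The first single point assigns the step a -50.7 kcal/mol reaction energy in electronic energy between the separate, relaxed molecules of the two sides at B3LYP/6-31G(d)//B3LYP-D3(BJ)/def2-SVP in the gas phase. The second yields a -58.5 kcal/mol reaction energy in electronic energy between the separate, relaxed molecules of the two sides at M06-2X/6-31G(d)//B3LYP-D3(BJ)/def2-SVP in the gas phase. The third comes to a -56.8 kcal/mol reaction energy in electronic energy between the separate, relaxed molecules of the two sides at ωB97X-D/6-311+G(d,p)//B3LYP-D3(BJ)/def2-SVP in the gas phase. The fourth assigns a -54.9 kcal/mol reaction energy in electronic energy between the separate, relaxed molecules of the two sides at ωB97X-D/def2-TZVP//B3LYP-D3(BJ)/def2-SVP in the gas phase.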